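The bonds to be made and broken stand in `C[O:4][CH2:6]/[N:8]=[CH:3]\N>>C[O:4][CH:3](N)[N:8]=[CH2:6]`: C3-O4 forms and C6-O4 breaks. The class of this step gathers steps that start from one molecule, drawn from a public data set and recomputed at one level, in each of which, as here, a carbon-oxygen bond forms, a carbon-oxygen bond breaks, a carbon-nitrogen single bond becomes a double bond and a carbon-nitrogen double bond becomes a single bond. Membership goes by the changing bonds and by which of them share an atom, not by what else the molecule bears; the largest member has 9 non-hydrogen atoms. The starting molecule is an open chain of six non-hydrogen atoms, a formamidine with a methoxymethyl group on N8. A methyl group sits on O4, O4 is joined to the methylene carbon C6, C6 is joined to N8, and N8 carries a double bond to C3. C3 bears one hydrogen and an amino group, and C6 bears two hydrogens. Both C3 and C6 are joined to N8, so the two carbons that O4 changes between lie on either side of that nitrogen. At the saddle point the reacting atoms C3, O4, C6 and N8 form a ring of four atoms. C3-N8 drops to a single bond and C6-N8 rises to a double bond. In the product C3 has four different substituents, its hydrogen, the amino group, O4 and N8, each by a single bond, and C6 is a methylene end bound to N8 alone, by the new double bond. Both structures are drawn neutral, with no formal charge on any atom. Measured from the minimum at the reactant end of the path, the two barriers share one level, B3LYP-D3(BJ)/def2-SVP, which also gave geometries and harmonic frequencies; the gas counts as ideal, 1 atm, 298.15 K; in this class one molecule passes through the saddle point. To reach a free energy of activation the electronic barrier is corrected for zero-point energy, for thermal enthalpy and, through minus the temperature times its change, for entropy. In free energy the barrier of this step reads 61.8 kcal/mol, in electronic energy 64.3 kcal/mol: they differ by the correction, -2.5 kcal/mol. -1.5 kcal/mol is the median correction over 66 of the class's steps, and -2.9 kcal/mol to -0.5 kcal/mol holds four in five of them; the step told here lies inside that range. A margin of 1.4 kcal/mol around the electronic barrier less 1.5 kcal/mol took in at least four in five of these steps: keep it for a further step. Applied here the rule yields 62.8 kcal/mol, the calculation 61.8 kcal/mol; that leaves 1.0 kcal/mol, which is inside the margin.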